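`C/[N+:5]([CH2-:4])=[CH:8]/[C:7](C)=O.C[CH:1]=[CH2:2]`

Both reactions start from the same dipole, `C/[N+:5]([CH2-:4])=[CH:8]/[C:7](C)=O`. N5 stands between its two reacting carbons and carries a methyl group. C4 is a methylene end, and C8 carries the carbonyl carbon C7. Each alkene has the double bond C1-C2, with C2 as its methylene end. The methyl member is drawn here as a whole: `C/[N+:5]([CH2-:4])=[CH:8]/[C:7](C)=O.C[CH:1]=[CH2:2]>>C[N:5]1[CH2:4][CH2:2][C@@H:1](C)[C@H:8]1[C:7](C)=O`. In both reactions C8-C1 and C4-C2 form, and C1-C2 and N5-C8 each drop to a single bond. Each product holds a five-membered ring with one nitrogen in it.

What differs is the group on C1. The methyl member has the alkene `[CH2:2]=[CH:1]C`, and the cyanomethyl member has the alkene `[CH2:2]=[CH:1]CC#N`. C1 takes on a new bond, C8-C1, and the varied group stands directly on that reacting atom. The cyano group itself stands one carbon away from C1. C2 and the whole dipole are untouched by the change.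

Three questions are open. What does this change do to the barrier? What do the two new bonds look like at each transition state, the one at C1 and the one at C2? Where does each reaction end?

The barrier is the place to begin. Energies are given in electronic energy at ωB97M-V/def2-TZVP//B3LYP-D3(BJ)/def2-SVP in the gas phase and a barrier is counted from the separated molecules, unless something else is named. The members are compared by their exo transition states, and the endo ones are left out. For this pair, from the methyl member to the cyanomethyl member the barrier in electronic energy above the separated molecules at ωB97M-V/def2-TZVP//B3LYP-D3(BJ)/def2-SVP in the gas phase goes down by 1.4 kcal/mol, from 6.0 kcal/mol to 4.6 kcal/mol.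

Each transition state now has to be read bond by bond. The charges are IAO charges and the bond orders are of Wiberg's kind, in the IAO basis, at B3LYP-D3(BJ)/def2-SVP. The group was changed on C1, and the bond to ask about is C8-C1. How does it stand beside C4-C2 in the methyl member? C4-C2 is further along than C8-C1 at the transition state of the methyl member. And in the cyanomethyl member? C4-C2 is further along than C8-C1 at the transition state of the cyanomethyl member.

Where on the path do these structures stand? The transition state is early in both members.

What of the charges on the four reacting carbons, and of how evenly the two new bonds grow? The two members are about the same in the mean share of their change in bond order that the two forming bonds have made, the charge on C8, the charge on C4, the charge on C1, the charge on C2 and the synchronicity, all at the transition state.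

Each path ends at its ring. What energy separates the two sides of each reaction? The reaction energy in electronic energy between the separate, relaxed molecules of the two sides at ωB97M-V/def2-TZVP//B3LYP-D3(BJ)/def2-SVP in the gas phase for the methyl member, -56.1 kcal/mol, is higher than that for the cyanomethyl member, -57.2 kcal/mol.

One further pair of barriers remains, from the method used for the geometries. The barrier in electronic energy above the separated molecules at B3LYP-D3(BJ)/def2-SVP in the gas phase for the methyl member, 0.9 kcal/mol, is higher than that for the cyanomethyl member, -0.8 kcal/mol.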